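I start with the bonds to be made and broken, and I read them off the drawing: `COCC1(C)CC[C:1](=[O+:6][O-:7])[CH2:9]C1>>COC[C@]1(C)CC[C:1]([O:6][OH:7])=[CH:9]C1`. H9-O7 forms. H9-C9 breaks. That is one hydrogen, H9, passing from the ring carbon C9 to the end oxygen O7. C9 sits right beside C1 in the six-membered ring, and O7 is joined to C1 through O6. The rest of the electrons have to go somewhere too. C9-C1 rises to a double bond. C1-O6 drops to a single bond. On the right, O6 and O7 carry no formal charge, and C9 keeps one hydrogen. One other ring carbon bears a methyl group and a methoxymethyl group, and I leave it aside.

As drawn, from left to right, this step is a 1,4-shift of a hydrogen from the syn alkyl group of a carbonyl oxide to its end oxygen.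

I settle the geometry next. The saddle point and the minima on both sides were optimised at B3LYP-D3(BJ)/def2-SVP. Every other level is a single point on those structures. So what is open? What does each other level do to the barrier, and by how much? How high is the barrier at each level? What is the reaction energy at each level?

One convention, then: energies are given in electronic energy at B3LYP-D3(BJ)/def2-SVP in the gas phase and a barrier is counted from the reactant at its lowest located minimum, unless something else is named.

I take the shifts now. The opening level keeps the name of the geometry's own level and changes the basis set: going from B3LYP-D3(BJ)/def2-SVP to B3LYP-D3(BJ)/def2-TZVP//B3LYP-D3(BJ)/def2-SVP, in electronic energy in the gas phase, raises the barrier, counted from the reactant at its lowest located minimum, by 1.8 kcal/mol. Next comes a different functional, at two basis sets, one at a time. Going from B3LYP-D3(BJ)/def2-SVP to M06-2X/6-311+G(d,p)//B3LYP-D3(BJ)/def2-SVP, in electronic energy in the gas phase, raises the barrier, counted from the reactant at its lowest located minimum, by 1.6 kcal/mol. Going from B3LYP-D3(BJ)/def2-SVP to M06-2X/6-31G(d)//B3LYP-D3(BJ)/def2-SVP, in electronic energy in the gas phase, raises the barrier, counted from the reactant at its lowest located minimum, by 1.7 kcal/mol. Two levels remain, and they share the basis set of the shift I began with. Going from B3LYP-D3(BJ)/def2-SVP to PBE0-D3(BJ)/def2-TZVP//B3LYP-D3(BJ)/def2-SVP, in electronic energy in the gas phase, moves the barrier, counted from the reactant at its lowest located minimum, by 0.6 kcal/mol: the two values count as about the same. Going from B3LYP-D3(BJ)/def2-SVP to ωB97M-V/def2-TZVP//B3LYP-D3(BJ)/def2-SVP, in electronic energy in the gas phase, moves the barrier, counted from the reactant at its lowest located minimum, by 0.2 kcal/mol: the two values count as about the same.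

Now the heights themselves, in that same order, with the geometry's own level in front. With the saddle point and the minima on both sides kept as optimised at B3LYP-D3(BJ)/def2-SVP, the barrier in electronic energy above the reactant at its lowest located minimum in the gas phase comes to 15.3 kcal/mol at B3LYP-D3(BJ)/def2-SVP, 17.1 kcal/mol at B3LYP-D3(BJ)/def2-TZVP, 16.9 kcal/mol at M06-2X/6-311+G(d,p), 17.0 kcal/mol at M06-2X/6-31G(d), 14.7 kcal/mol at PBE0-D3(BJ)/def2-TZVP and 15.5 kcal/mol at ωB97M-V/def2-TZVP.

The other end of the path is still open. There O7 carries the former H9, and the ring holds its new double bond. I go through the levels once more in the same order. The geometry's own level gives a -18.3 kcal/mol reaction energy at B3LYP-D3(BJ)/def2-SVP in the gas phase, in electronic energy, between the reactant and the product, each at its lowest located minimum. Its partner with the new basis set gives a -17.1 kcal/mol reaction energy at B3LYP-D3(BJ)/def2-TZVP//B3LYP-D3(BJ)/def2-SVP in the gas phase, in electronic energy, between the reactant and the product, each at its lowest located minimum. The next pair opens with a -22.1 kcal/mol reaction energy at M06-2X/6-311+G(d,p)//B3LYP-D3(BJ)/def2-SVP in the gas phase, in electronic energy, between the reactant and the product, each at its lowest located minimum. Its second member gives a -20.1 kcal/mol reaction energy at M06-2X/6-31G(d)//B3LYP-D3(BJ)/def2-SVP in the gas phase, in electronic energy, between the reactant and the product, each at its lowest located minimum. Then I write down a -17.7 kcal/mol reaction energy at PBE0-D3(BJ)/def2-TZVP//B3LYP-D3(BJ)/def2-SVP in the gas phase, in electronic energy, between the reactant and the product, each at its lowest located minimum. The list closes with a -20.2 kcal/mol reaction energy at ωB97M-V/def2-TZVP//B3LYP-D3(BJ)/def2-SVP in the gas phase, in electronic energy, between the reactant and the product, each at its lowest located minimum.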